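The structures are these: `CC(C)(C)[S@@:9](=[O:7])[S:5][CH2:1]c1cccnc1>>CC(C)(C)[S:9][OH:7].c1cncc([CH:1]=[S:5])c1`. To the forecaster the first thing in view was a closed loop in which electrons would shift around a ring. It pictured O7 reaching back to pull H1 from C1 while the bond between S5 and S9 would lengthen and break.

As drawn, from left to right, this step is a syn elimination of a thiosulfinate over five centres, giving a thiocarbonyl compound and a sulfenic acid.

In the drawing, H1 stands on C1, which also bears the pyridine ring and is joined to S5. S5 is joined to S9, and S9 carries the tert-butyl group and a double bond to O7. On the right stand the sulfenic acid, where O7 now bears the former H1, and the thiocarbonyl compound, where C1 is doubly bonded to S5. H1-O7 forms, while H1-C1 and S5-S9 break; C1-S5 rises to a double bond and S9-O7 drops to a single bond. The atoms H1, C1, S5, S9 and O7 make up a ring of five at the transition state.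

The forecaster reasoned that a weak and long bond between the two sulfur atoms should cost little to stretch. It expected the developing carbon-sulfur double bond to draw some stabilization from conjugation with the pyridine ring. The forecaster thought the oxygen would be only a moderate proton acceptor. It judged that forming a thiocarbonyl would be less rewarding than forming an alkene, and that the ordered cyclic arrangement would exact a price of its own. The forecaster concluded that these opposing terms would settle on one figure for the barrier. For the geometry, it expected the hydrogen to sit between carbon and oxygen. The forecaster pictured the new oxygen-hydrogen distance as well above its final value yet short of a nonbonded contact. It expected the sulfur-sulfur bond to be clearly stretched but still unsevered. Such a balanced arrangement should place the transition state centrally along the path.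

For the energies, unless something else is named, barriers are counted from the minimum at the reactant end of the path and given in free energy (harmonic, 1 atm), in the gas phase, at ωB97M-V/def2-TZVP//B3LYP-D3(BJ)/def2-SVP. The calculation gives a 21.6 kcal/mol barrier in free energy (harmonic, 1 atm) above the minimum at the reactant end of the path at ωB97M-V/def2-TZVP//B3LYP-D3(BJ)/def2-SVP in the gas phase. The blind forecast of 27.0 kcal/mol for the barrier in free energy (harmonic, 1 atm) above the minimum at the reactant end of the path at ωB97M-V/def2-TZVP//B3LYP-D3(BJ)/def2-SVP in the gas phase was 5.4 kcal/mol too high. For the step as a whole, the computed figure is a reaction energy of 12.8 kcal/mol in free energy (harmonic, 1 atm) between the minima at the two ends of the path at ωB97M-V/def2-TZVP//B3LYP-D3(BJ)/def2-SVP in the gas phase.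

The geometry of the hydrogen transfer comes next. On the carbon side the path starts with H1-C1 at 1.10 Å at the reactant end of the path, and the optimised saddle structure has H1-C1 at 1.38 Å at the transition state. On the oxygen side the path ends with H1-O7 at 0.98 Å at the product end of the path, and the saddle structure has H1-O7 at 1.22 Å at the transition state. The forecast of 1.35 Å for H1-O7 was 0.13 Å too long. The sulfur-sulfur link begins with S5-S9 at 2.24 Å at the reactant end of the path and stands at S5-S9 at 2.54 Å at the transition state. The forecast of 2.55 Å for S5-S9 was 0.01 Å too long, which counts as a hit. Within the ring, the saddle structure shows an angle H1-C1-S5-S9 of 2° at the transition state.

Turning from distances to electrons, the bond orders are of Wiberg's kind, in the IAO basis and the charges are IAO charges, at B3LYP-D3(BJ)/def2-SVP. The charge on the sulfinyl sulfur runs from 0.90 e on S9 at the reactant end of the path to 0.66 e on S9 at the transition state. Its oxygen partner has -0.80 e on O7 at the reactant end of the path and then -0.65 e on O7 at the transition state. The migrating hydrogen shows 0.17 e on H1 at the reactant end of the path and then 0.25 e on H1 at the transition state. At the other edge of the ring, the carbon has -0.32 e on C1 at the reactant end of the path and then -0.38 e on C1 at the transition state, and its sulfur neighbour has -0.10 e on S5 at the reactant end of the path and then -0.04 e on S5 at the transition state.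

The bonds named in the drawing appear at the saddle point as an H1-O7 bond order of 0.45, an H1-C1 bond order of 0.42 and an S5-S9 bond order of 0.46. Beside them stand a C1-S5 bond order of 1.30 and an S9-O7 bond order of 1.10. The bond order of H1-C1 at the transition state, 0.42, and that of S5-S9, 0.46, are about the same. For the migrating hydrogen, along the path H1-C1 and H1-O7 change together, and at the transition state, H1-C1 and H1-O7 are about equally far along. Along the path the bonds change in one stage, with a synchronicity of 0.95 at the transition state.

The last question is where the saddle point stands on the path. H1-O7 has made 53% of its change in bond order at the transition state; H1-C1 has made 56% of its change in bond order; S5-S9 has made 46% of its change in bond order. The three forming and breaking bonds have made 52% of their change in bond order on average. The blind forecast that the transition state would be central holds: the transition state is central.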